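The bonds to settle stand in the drawing, `CCC[Si-:7](CCC)[S@H+:9]C>>CCC[SiH:7](CCC)[S:9]C`: Si7-H9 forms and S9-H9 breaks. As drawn, from left to right, this step is a shift of a hydrogen from sulfur to silicon in the Lewis adduct of a silylene with a single thiol molecule, the second half of the insertion into the S-H bond, computed in the gas phase. Si7 carries two propyl groups and S9 a methyl group, and these two atoms are bonded to each other on both sides of the arrow. Si7 has three neighbours in the reactant and four in the product, while S9 has three and then two. The drawing puts a formal minus on Si7 and a formal plus on S9, and the product carries neither.

What has to be known? How long are the two bonds at the saddle point, has either come further than the other, and where does the charge go? The end points of the shift are an S9-H9 distance of 1.35 Å at the reactant end of the path and an Si7-H9 distance of 1.49 Å at the product end of the path. Between them, the saddle point has Si7-H9 at 1.73 Å and S9-H9 at 1.58 Å at the transition state.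

Lengths alone leave the progress of each bond open. By bond order is meant the Wiberg bond order in the IAO basis, by charge the IAO charge, at B3LYP-D3(BJ)/def2-SVP. The calculation has a bond order of 0.47 for Si7-H9 at the transition state and a bond order of 0.49 for S9-H9. Measured against the two ends of the path, Si7-H9 stands at 53% of its change in bond order, and S9-H9 stands at 51% of its change in bond order. Has either bond come further, then? Si7-H9 and S9-H9 are about equally far along at the transition state. Where between reactant and product does this point stand, and is there any second stage to look for? This is a central transition state, and the path has a single stage.

The link between the two heavy atoms also needs checking, since the drawing alone says nothing of its strength. The saddle point carries a bond order of 0.68 for Si7-S9 at the transition state.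

Now the charges, which the formal signs cannot supply. Silicon has a charge of 0.24 e on Si7 at the reactant end of the path and a charge of 0.46 e on Si7 at the transition state. Sulfur has a charge of 0.19 e on S9 at the reactant end of the path and a charge of -0.06 e on S9 at the transition state. The migrating atom has a charge of 0.10 e on H9 at the reactant end of the path and a charge of 0.06 e on H9 at the transition state.

Only now come the energies. Energies are given in free energy (harmonic, 1 M) at ωB97M-V/def2-TZVP//B3LYP-D3(BJ)/def2-SVP in the gas phase and a barrier is counted from the reactant at its lowest located minimum, unless something else is named. How high is the climb, and how much does the answer depend on the method? Keeping the structures of the saddle point and of the minima on both sides as B3LYP-D3(BJ)/def2-SVP gave them, the barrier in free energy (harmonic, 1 M) above the reactant at its lowest located minimum in the gas phase is 9.0 kcal/mol at B3LYP-D3(BJ)/def2-SVP, 9.9 kcal/mol at B3LYP-D3(BJ)/6-31G(d), 11.8 kcal/mol at M06-2X/6-31G(d), 8.3 kcal/mol at PBE0-D3(BJ)/def2-SVP and 12.4 kcal/mol at ωB97M-V/def2-TZVP. What does a surrounding medium do to it? The barrier, counted from the reactant at its lowest located minimum, rises by 1.1 kcal/mol on the way from the gas phase into the SMD (solvation model based on density) continuum model of toluene, at B3LYP-D3(BJ)/def2-SVP, in electronic energy. For the second medium, the barrier, counted from the reactant at its lowest located minimum, rises by 2.9 kcal/mol on the way from the gas phase into the SMD (solvation model based on density) continuum model of acetonitrile, at B3LYP-D3(BJ)/def2-SVP, in electronic energy.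

Where does the step end? The calculation closes it with a reaction energy of -54.3 kcal/mol at ωB97M-V/def2-TZVP//B3LYP-D3(BJ)/def2-SVP in the gas phase, in free energy (harmonic, 1 M), between the reactant and the product, each at its lowest located minimum.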